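What has to be made and broken, bond by bond, in `C/[N:2]=[N+:6](\C)[N-:9]C(=O)CC#N.C[C:7]#[CH:4]>>C[N:2]1[N:6](C)[N:9](C(=O)CC#N)[CH:4]=[C:7]1C`?

The step drawn here, read from left to right, is a 1,3-dipolar cycloaddition of an azimine to an alkyne.

Two bonds form, N2-C7 and N9-C4, and both are new on the product side. No atom leaves either molecule, and no bond is gone outright. N2-N6, drawn double in the azimine, drops to a single bond. C7-C4, the triple bond of the alkyne, stands as a double bond in the product.

Now the molecules themselves. The left side has two. The azimine is an open chain of three nitrogens, N2, N6 and N9. N2, at one end, carries a methyl group. N6, the middle atom, carries another methyl group and the formal positive charge. N9, at the other end, carries the formal negative charge and an acyl group: a carbonyl carbon joined to a methylene, and that methylene holds the cyano group. The alkyne is propyne, in which C4 is the terminal carbon and carries a hydrogen, while C7 carries a methyl group.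

The right side has one molecule, a ring of five atoms, three nitrogens and two carbons, with no formal charge on any atom. In that ring, N2 is bonded to C7, and N9 to C4 and the carbonyl carbon.

Each reaction energy is taken between the separate, relaxed molecules of the two sides; both levels are run on one set of geometries, from B3LYP-D3(BJ)/def2-SVP; the comparison is of electronic energies in the gas phase.

For this step the calculation gives a reaction energy of -58.5 kcal/mol at M06-2X/def2-TZVP and of -60.8 kcal/mol at ωB97M-V/def2-TZVP; that is a shift of -2.3 kcal/mol.

In this class, with 413 steps counted, the same change of level shifts the reaction energy by -2.8 kcal/mol in the median, by -3.7 kcal/mol to -1.8 kcal/mol in eight of ten; this step, one of those counted, lies inside that span.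

For a further step in this class, the reaction energy at ωB97M-V/def2-TZVP is estimated as the one at M06-2X/def2-TZVP less 2.8 kcal/mol, usually to within 1.0 kcal/mol, that span's farthest reach from its median; the margin is on the shift between the two levels alone, not on how accurate either level is.

Applied to this step, the rule turns -58.5 kcal/mol into -61.3 kcal/mol (less 2.8 kcal/mol); the calculation at ωB97M-V/def2-TZVP has -60.8 kcal/mol, a gap of 0.5 kcal/mol, inside the margin.

How often such an estimate holds was counted on some computed cases of the class; for further cases it may hold less often.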